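On seeing the structures, the forecaster thought of an alkyl shift inside an ylide. The forecaster pictured a methyl group handed from nitrogen to a carbanion a few atoms off. It reasoned that the charge separation of the reactant would vanish in the product, and it expected a large driving force from that.

What can be read off the drawings is this. The reactant `C[N:2](/[C:1](C)=[O+:5]\[CH-:9]C)[CH3:7]` bears a formal negative charge on C9 and a formal positive charge on O5. C9 is bonded to O5, O5 to C1, and C1 to N2, which bears two methyl groups, one of them C7. In the product `C/[N:2]=[C:1](\C)[O:5][CH:9](C)[CH3:7]` no formal charge is drawn. Between the two drawings C7-N2 breaks and C9-C7 forms. C1-N2 rises to a double bond, C1-O5 drops to a single bond, and C9 becomes the middle carbon of an isopropyl group on O5. At the transition state the reacting atoms C7, N2, C1, O5 and C9 form a ring of five atoms.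

The forecaster argued that a migrating methyl group would have nothing of its own with which to stabilise the transition state. It reasoned that such a shift should therefore be costly, but that the energy content of the ylide and the nearness of the carbanion should bring the cost down. The forecaster assumed that the frame between N2 and C9 would keep the two atoms close. On the geometry, the forecaster reasoned that the methyl group would have to come away from nitrogen before it could bind to carbon, so that both partial bonds should be long. It expected the forming bond to be the longer of the two. The forecaster judged that the geometric demands of a methyl transfer would outweigh the driving force in shaping the saddle point, and it expected a central transition state.

The geometry comes next. At the saddle point the calculation gives C7-N2 at 1.91 Å and C9-C7 at 2.45 Å at the transition state. For what follows, the charges are IAO charges and the bond orders are of Wiberg's kind, in the IAO basis, at B3LYP-D3(BJ)/def2-SVP on the data set's geometries. The calculation assigns a bond order of 0.55 for C7-N2 at the transition state and a bond order of 0.40 for C9-C7. Two bonds of the frame show a bond order of 1.02 for C9-O5 and a bond order of 1.47 for C1-N2. On how far each of the two main bonds has changed: C7-N2 has made 45% of its change in bond order, and C9-C7 has made 38% of its change in bond order. As an average, the two forming and breaking bonds have made 42% of their change in bond order on average. The charges of the three atoms at the centre of the transfer come out as a charge of -0.13 e on C9, a charge of -0.34 e on C7 and a charge of -0.23 e on N2.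

The energies need a convention: unless something else is named, an energy here is an electronic energy at B3LYP-D3/TZVP in the gas phase, and a barrier is counted from the reactant as the data set optimised it on its own. The RGD1 data set gives the energies, at B3LYP-D3/TZVP; ours, on the set's geometries, are the bond orders and charges, at B3LYP-D3(BJ)/def2-SVP; the set assigned the saddle point to this reaction with a trained classifier, and it reports no path followed from it at a DFT level. The data set lists this step in the opposite direction: the side told here as the reactant is the one that it lists as the product, and the barrier told here is counted from the data set's own energies of the saddle point and of that side. For the methyl transfer the calculation gives a barrier of 27.9 kcal/mol in electronic energy at B3LYP-D3/TZVP in the gas phase (above the reactant as the data set optimised it on its own). For the step as a whole it gives a -69.9 kcal/mol reaction energy in electronic energy at B3LYP-D3/TZVP in the gas phase (between the molecules of the two sides, each as the data set optimised it on its own). The way back has a reverse barrier of 97.8 kcal/mol in electronic energy at B3LYP-D3/TZVP in the gas phase (above the product as the data set optimised it on its own).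

The verdicts can now be taken item by item. On the barrier: the blind forecast of 24.0 kcal/mol for the barrier in electronic energy at B3LYP-D3/TZVP in the gas phase (above the reactant as the data set optimised it on its own) lies 3.9 kcal/mol under the calculated value. On the breaking bond: the blind forecast of 2.05 Å for C7-N2 at the transition state is 0.14 Å longer than the calculated value and counts as a hit. On the forming bond: the forecast of 2.25 Å for C9-C7 is 0.20 Å shorter than the calculated value. On the look of the saddle point: the blind forecast that the transition state would be central holds: the transition state is central.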